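`O=[N+]([O-])c1ccc([C:9]2([C:5](=[O:8])[N-:1][Cl:2])CCC2)cc1`

Take the left-hand structure, and read it with me. The molecule holds a four-membered carbon ring and a benzene ring, and the benzene ring carries a nitro group. What sits on C9? C9 belongs to the saturated ring, and it bears the benzene ring and the carbonyl carbon C5 as well. And what sits on C5? C5 holds O8 by a double bond and N1 by a single bond. N1 carries the negative formal charge, and Cl2 stands on N1 by a single bond. So the charged nitrogen lies between the carbonyl carbon and the chlorine.

Now the whole step, with labels on the reacting atoms: `O=[N+]([O-])c1ccc([C:9]2([C:5](=[O:8])[N-:1][Cl:2])CCC2)cc1>>O=[N+]([O-])c1ccc([C:9]2([N:1]=[C:5]=[O:8])CCC2)cc1.[Cl-:2]`.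

The step drawn here, read from left to right, is a Hofmann rearrangement of an N-haloamide anion to an isocyanate and a halide ion.

What has to change to get you from left to right? Compare the two sides atom by atom. On the right, N1 stands on C9, so C9-N1 forms. C5 has left C9, so C9-C5 breaks. The chlorine has gone off as a chloride ion, so N1-Cl2 breaks. C5-N1 rises to a double bond, and on the right C5 stands between N1 and O8 in the isocyanate group. The four-membered ring, the benzene ring and the nitro group stand unchanged on both sides. Two things stay open for you: the place of the transition state and the sequence of these bonds.

Two conventions hold from here on. Energies are given in electronic energy at B3LYP-D3(BJ)/ma-def2-SVP (with p functions on hydrogen) in a conductor-like polarizable continuum model of water and a barrier is counted from the minimum at the reactant end of the path, unless something else is named; the geometries were optimised in that medium too. Bond orders are Wiberg bond orders in the IAO basis.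

Walk along the path now, with your attention on C9-N1, C9-C5 and N1-Cl2. 25% into the stretch of the path in which the bonds change, the electronic energy at B3LYP-D3(BJ)/ma-def2-SVP (with p functions on hydrogen) in a conductor-like polarizable continuum model of water stands at 13.0 kcal/mol above the minimum at the reactant end of the path; C9-N1 is 2.24 Å long (bond order 0.14), C9-C5 is 1.72 Å long (0.64), N1-Cl2 is 2.28 Å long (0.51).

Where does the transition state lie? The transition state lies at 32% of the stretch of the path in which the bonds change.

How high is that saddle point? The calculation puts it at a barrier of 14.1 kcal/mol at B3LYP-D3(BJ)/ma-def2-SVP (with p functions on hydrogen) in a conductor-like polarizable continuum model of water, in electronic energy, above the minimum at the reactant end of the path. Next to it stands a barrier of 22.3 kcal/mol at ωB97M-V/def2-TZVP//B3LYP-D3(BJ)/ma-def2-SVP (with p functions on hydrogen) in a conductor-like polarizable continuum model of water, in electronic energy, above the minimum at the reactant end of the path.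

Do the bonds change together or one after the other? Along the path C9-C5 changes before C9-N1, and along the path C9-N1 lags behind N1-Cl2.

Go on past the saddle point and look once more at C9-N1, C9-C5 and N1-Cl2. 74% into the stretch of the path in which the bonds change, the electronic energy at B3LYP-D3(BJ)/ma-def2-SVP (with p functions on hydrogen) in a conductor-like polarizable continuum model of water stands at 15.4 kcal/mol below the minimum at the reactant end of the path; C9-N1 is 1.72 Å long (bond order 0.69), C9-C5 is 2.12 Å long (0.10), N1-Cl2 is 2.90 Å long (0.01).

The path goes on beyond the point at 74% of that stretch: the energy there is still 29.3 kcal/mol above the minimum at the product end of the path. The step as drawn carries a -44.7 kcal/mol reaction energy at B3LYP-D3(BJ)/ma-def2-SVP (with p functions on hydrogen) in a conductor-like polarizable continuum model of water, in electronic energy, between the minima at the two ends of the path.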